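`C[C:6](C)=[CH:1]C(F)(F)F.CC(C)[C:8](=[O:9])[O:7][OH:5]>>C[C:6]1(C)[C@H:1](C(F)(F)F)[O:5]1.CC(C)[C:8]([OH:9])=[O:7]`

`C[C:6](C)=[CH:1]F.CC(C)[C:8](=[O:9])[O:7][OH:5]>>C[C:6]1(C)[C@@H:1](F)[O:5]1.CC(C)[C:8]([OH:9])=[O:7]`

The pair shown is made of two reactions of a single class: from left to right as drawn, an epoxidation of an alkene by a peracid (the Prilezhaev reaction) each time.

One thing separates the two drawings: the group on C1, a trifluoromethyl group in the trifluoromethyl member and a lone fluorine atom in the fluoro member.

Left-hand side, each reaction: two molecules. One is an alkene, with C1 doubly bonded to C6 and two methyl groups on C6. The other is a peracid, one and the same molecule in both members, with the chain C8, O7, O5, H5 and O9 doubly bonded to C8.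

Right-hand side, each reaction: an epoxide and a carboxylic acid. The epoxide is a three-membered ring of two carbons and one oxygen.

Bond changes, identical for both members. New on the right: C6-O5 and C1-O5, which close the ring, and H5-O9 in the acid. Gone: O5-H5 and O5-O7. C6-C1 drops to a single bond, and so does C8-O9, while O7-C8 rises to a double bond.

Now where the changed group sits. It is directly on C1, an atom whose bonds change, on both sides: on a carbon of the double bond on the left, on a ring carbon on the right. That puts it next to C6 in the alkene, and next to both C6 and O5 in the epoxide. In the trifluoromethyl member, the group's carbon is what is bonded to C1, so its three fluorine atoms stand two bonds from C1. In the fluoro member, the fluorine atom itself is bonded to C1.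

Neither the level nor the medium changes: each number is a reaction energy at B3LYP-D3(BJ)/def2-SVP in the gas phase; lower means more negative or less positive, and a lower member is named only where the two differ by more than 1.0 kcal/mol; neither kind of energy has structures of its own: structures and harmonic frequencies are those of B3LYP-D3(BJ)/def2-SVP; a reaction energy is, for both members, the difference between the separate, relaxed molecules of the two sides, left-hand side subtracted from right-hand side; zero-point correction means adding, for each molecule, the energy that its harmonic vibrations keep at absolute zero.

In electronic energy, -48.6 kcal/mol is computed as the reaction energy of the trifluoromethyl member, -55.2 kcal/mol as that of the fluoro member: a difference of 6.6 kcal/mol, and the fluoro member lies lower.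

For the reaction energy in the zero-point-corrected energy the calculation returns -47.3 kcal/mol for the trifluoromethyl member and -54.0 kcal/mol for the fluoro member: the fluoro member is lower in reaction energy by 6.7 kcal/mol.

Subtracting the trifluoromethyl member's reaction energy from the fluoro member's gives the energy of a formal exchange: the fluoro member's reaction forwards, the trifluoromethyl member's backwards.

Between electronic energy and the zero-point-corrected energy the shifts in reaction energy are +1.3 kcal/mol for the trifluoromethyl member, +1.2 kcal/mol for the fluoro member; that takes the difference from -6.6 kcal/mol to -6.7 kcal/mol: a change of 0.1 kcal/mol.

For this class the count runs over 570 pairs, which draw on 412 reactions: a reaction energy shifts by 1.5 kcal/mol in the median, a difference by 0.1 kcal/mol (sizes only); eight in ten differences change by 0.2 kcal/mol at most; of 314 pairs with a lower member in electronic energy, that member is still the lower in the zero-point-corrected energy in 288, the other one in none, and the call is too close in 26; that count includes this pair.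

On a further pair from this class, the difference in electronic energy serves as the estimate in the zero-point-corrected energy, to within 0.2 kcal/mol eight times out of ten; of the 314 ranked pairs the ranking survives in 288; the 0.1 kcal/mol of a difference compares with 1.5 kcal/mol for a reaction energy on its own: at least double; agreement between the two settings is counted; the accuracy of the harmonic treatment is a separate matter.

This pair: a change of 0.1 kcal/mol in the difference, within the 0.2 kcal/mol that covers eight pairs in ten; the fluoro member stays the lower member, in electronic energy and in the zero-point-corrected energy.

How often such an estimate holds was counted on some computed cases of the class; for further cases it may hold less often.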